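What happens to this cycloaddition when the ether oxygen of the alkyne moves one carbon away from the triple bond?

Good question; let us begin with what the drawing shows. The ethoxy member runs as `C/[N+:5]([CH2-:8])=[CH:4]/C.CCOC[C:6]#[CH:1]>>CCOC[C:6]1=[CH:1][CH2:8][N:5](C)[C@@H:4]1C`. The ylide `[CH2-:8]/[N+:5](C)=[CH:4]\C` has a methylene end at C8, a carbon bearing a methyl group at C4, and N5 between them with a methyl group of its own. On the alkyne `[CH:1]#[C:6]COCC`, C1 is the terminal carbon with its hydrogen, and C6 carries a methylene that bears the ethoxy group. In the methoxymethyl member the alkyne is `[CH:1]#[C:6]CCOC` and the ylide is unchanged. There C6 again carries a methylene, and that methylene bears the methoxymethyl group. The change therefore sits beyond the methylene on C6. The oxygen stands one carbon away from C6 in the ethoxy member and two carbons away in the methoxymethyl member. C4-C6 and C8-C1 are the two new bonds in both.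

Before any number, ask what one would foresee from these drawings. The forecaster reasoned that the two barriers would differ only through the remote inductive effect of the ether oxygen. It reasoned that an oxygen closer to C6 would make the alkyne a marginally better partner for the ylide. It thought that this effect should fade through each saturated carbon. The forecaster concluded that the two barriers would come out about the same, with the ethoxy member very slightly lower.

What follows is electronic energy at ωB97M-V/def2-TZVP on geometries from B3LYP-D3(BJ)/def2-SVP in the gas phase, with each barrier counted from the separated molecules, wherever nothing else is named. The blind forecast that the two barriers would come out about the same does not hold: the barrier in electronic energy above the separated molecules at ωB97M-V/def2-TZVP//B3LYP-D3(BJ)/def2-SVP in the gas phase for the ethoxy member, 0.6 kcal/mol, is lower than that for the methoxymethyl member, 2.2 kcal/mol. On the size of the gap, the blind forecast of 0.4 kcal/mol for the gap between the two barriers in electronic energy above the separated molecules at ωB97M-V/def2-TZVP//B3LYP-D3(BJ)/def2-SVP in the gas phase came out 1.2 kcal/mol too small. Going from one member to the other, the barrier in electronic energy above the separated molecules at ωB97M-V/def2-TZVP//B3LYP-D3(BJ)/def2-SVP in the gas phase of the ethoxy member lies 1.6 kcal/mol below that of the methoxymethyl member.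

Now to the transition states. By bond order is meant the Wiberg bond order in the IAO basis, by charge the IAO charge, at B3LYP-D3(BJ)/def2-SVP. The chain stands on C6. The bond to look at is then C4-C6, set beside C8-C1 at the terminal carbon C1. C8-C1 and C4-C6 are about equally far along at the transition state of the ethoxy member, and at the transition state of the methoxymethyl member, C8-C1 and C4-C6 are about equally far along. As for the place of this point on the path, the transition state is early in both members. Next come the charges and the progress of the forming bonds: the two members are about the same in the mean share of their change in bond order that the two forming bonds have made, the charge on C4, the charge on C8, the charge on C6, the charge on C1 and the synchronicity, all at the transition state.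

Where does the step end? In the calculation, the reaction energy in electronic energy between the separate, relaxed molecules of the two sides at ωB97M-V/def2-TZVP//B3LYP-D3(BJ)/def2-SVP in the gas phase for the ethoxy member, -86.2 kcal/mol, is lower than that for the methoxymethyl member, -85.1 kcal/mol.

Finally, the barrier in electronic energy above the separated molecules at B3LYP-D3(BJ)/def2-SVP in the gas phase for the ethoxy member, -2.2 kcal/mol, is lower than that for the methoxymethyl member, -0.4 kcal/mol.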